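The bonds that have to be made and broken are named by the atom labels of the reaction `N[CH:3]([CH:7]=O)[CH2:1][CH2:9]O>>N[CH:3]=[CH2:1].O=[CH:7][CH2:9]O`. The bonds that change in this step: a carbon-carbon bond forms, two carbon-carbon bonds break and a carbon-carbon single bond becomes a double bond; the members of its class, steps that start from one molecule, drawn from two public data sets and recomputed here, share this pattern. For the class it counts which bonds change and which of them share an atom, nothing else in the molecule; no member has more than 10 non-hydrogen atoms. C9-C7 forms between the two ends of an open chain of four carbons, which runs C7, C3, C1, C9. C3-C7 and C9-C1 break in the same step, and C3-C1 rises to a double bond. The reactant is one molecule. C7, at one end of the chain, is an aldehyde carbon, with a double bond to oxygen and one hydrogen. C3, bonded to C7 and C1, carries an amino group and one hydrogen. C1 is a methylene carbon bonded to C3 and C9. C9, at the other end, is a methylene carbon with a hydroxyl group. At the saddle point the reacting atoms C3, C7, C9 and C1 form a ring of four atoms. The step yields two molecules. One product is aminoethene: C3-C1 is its double bond, C3 bears the amino group and one hydrogen, and C1 bears two hydrogens. The other product is a two-carbon hydroxy aldehyde: C9-C7 is its new bond, C7 bears the aldehyde oxygen and one hydrogen, and C9 bears the hydroxyl group and two hydrogens. The two barriers are taken from the minimum at the reactant end of the path; one level serves throughout, B3LYP-D3(BJ)/def2-SVP in the gas phase, for geometries and harmonic frequencies too; in this class one molecule passes through the saddle point. The energy that vibrations keep at absolute zero, the zero-point energy, differs between starting point and saddle point: that difference is added to the electronic barrier. With zero-point energy the barrier of this step reads 83.8 kcal/mol, in electronic energy 86.3 kcal/mol: they differ by the correction, -2.5 kcal/mol. In the 406 steps counted for this class the median correction is -2.8 kcal/mol, four in five from -3.8 kcal/mol to -2.0 kcal/mol; this step's correction lies inside that range. An estimate for a further step of the class: its electronic barrier with 2.8 kcal/mol taken off, give or take 1.0 kcal/mol; at least four counted steps in five bear that out. The rule's answer for this step is 83.5 kcal/mol, the calculated barrier 83.8 kcal/mol; they part by 0.3 kcal/mol: inside the margin.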